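`[H]/[N:8]=[C:5](/NN)[CH:3](N)[CH:4](C)[NH2:7]`

N8-H7 is the bond to be made, and N7-H7 and C3-C4 are the bonds to be broken, in `[H]/[N:8]=[C:5](/NN)[CH:3](N)[CH:4](C)[NH2:7]>>NN/[C:5]([NH2:8])=[CH:3]/N.[H]/[N:7]=[CH:4]/C`. Sorted by what happens to the bonds, this step stands with steps that start from one molecule, from a public data set, recomputed alike, in which likewise a hydrogen-nitrogen bond forms, a carbon-carbon bond breaks, a hydrogen-nitrogen bond breaks, a carbon-carbon single bond becomes a double bond, a carbon-nitrogen single bond becomes a double bond and a carbon-nitrogen double bond becomes a single bond. The class takes in which changing bonds share an atom and leaves out all else in a structure; in size the members go up to 10 non-hydrogen atoms.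

What is the reactant? It is one open-chain molecule, `[H]/[N:8]=[C:5](/NN)[CH:3](N)[CH:4](C)[NH2:7]`. C5 bears a double bond to N8, a hydrazinyl group and a single bond to C3, and N8 carries one hydrogen. C3 bears an amino group and one hydrogen. C4, joined to C3, bears a methyl group, one hydrogen and the amino nitrogen N7, and N7 carries H7 and one further hydrogen.

Which atoms take part? At the saddle point the reacting atoms N7, H7, N8, C5, C3 and C4 form a ring of six atoms.

What comes out? The one molecule gives two. In `N/[CH:3]=[C:5](\[NH2:8])NN`, C3-C5 rises to a double bond and C5-N8 drops to a single bond. C5 now bears an amino group, built on N8 with the former H7 as its second hydrogen, beside the hydrazinyl group, and C3 bears an amino group and one hydrogen at the new double bond. In `[H]/[N:7]=[CH:4]/C`, C4-N7 rises to a double bond, with a methyl group and one hydrogen on C4 and one hydrogen on N7.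

Barriers from the minimum at the reactant end of the path, in electronic energy, in the gas phase, on geometries optimised at B3LYP-D3(BJ)/def2-SVP. The barrier of this step: 46.1 kcal/mol at B3LYP/def2-SVP; 44.9 kcal/mol at B3LYP-D3(BJ)/def2-SVP; the move, -1.2 kcal/mol. For that change the class's median is -0.7 kcal/mol over 46 steps computed alike; eight of ten lie between -1.4 kcal/mol and -0.2 kcal/mol; this step lies inside that span. For a next step computed alike expect the barrier at B3LYP-D3(BJ)/def2-SVP within 0.7 kcal/mol of its barrier at B3LYP/def2-SVP plus the class's median: of the steps counted, eight of ten or more bear that out. This step itself: 46.1 kcal/mol at B3LYP/def2-SVP against 44.9 kcal/mol at B3LYP-D3(BJ)/def2-SVP, 1.2 kcal/mol apart; with the median added 45.4 kcal/mol, 0.5 kcal/mol apart: within the allowance. This step is itself among the 46 steps counted.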